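Let us start with the bonds on the board. The two molecules are `[CH2:8]=[C:5]=O`, which holds C5 and C8, and `C[Si](C)(C)C=[C:9]=[O:3]`, which holds C9 and O3. C8-C9 is one new bond and C5-O3 is the other. Nothing breaks outright. C8-C5 drops to a single bond, and C9-O3 drops to a single bond. C5 keeps its own oxygen as a carbonyl group, and C9 stays double-bonded to the carbon that carries the trimethylsilyl group. In the product, C8, C9, O3 and C5 make up a four-membered ring. As drawn, from left to right, this step is a [2+2] cycloaddition of two ketenes to a 4-alkylidene beta-lactone (the diketene type).

The saddle point and the minima on both sides are optimised at B3LYP-D3(BJ)/def2-SVP, and each other level we bring in is a single point on those geometries. So what do we want to ask of them? How high is the barrier at the level of the geometries? What does each of the other two levels give for this one saddle point? And how far does each single point lie from the geometries' own level?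

For what comes next, the level is B3LYP-D3(BJ)/def2-SVP in the gas phase and the energies are given in electronic energy, unless something else is named; a barrier is counted from the separated molecules. For the climb to the saddle point, the calculation finds a 25.6 kcal/mol barrier in electronic energy above the separated molecules at B3LYP-D3(BJ)/def2-SVP in the gas phase. The first single point on these geometries brings a 28.3 kcal/mol barrier in electronic energy above the separated molecules at B3LYP/6-31G(d)//B3LYP-D3(BJ)/def2-SVP in the gas phase. The second one comes to a 27.9 kcal/mol barrier in electronic energy above the separated molecules at M06-2X/6-311+G(d,p)//B3LYP-D3(BJ)/def2-SVP in the gas phase.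

Now the other end of the step, where the ring stands against the two separate ketenes. What does the energy of the two sides come to? The geometries' own level has a -21.1 kcal/mol reaction energy in electronic energy between the separate, relaxed molecules of the two sides at B3LYP-D3(BJ)/def2-SVP in the gas phase. The first of the single points puts the step at a -19.4 kcal/mol reaction energy in electronic energy between the separate, relaxed molecules of the two sides at B3LYP/6-31G(d)//B3LYP-D3(BJ)/def2-SVP in the gas phase. The second of them carries a -18.4 kcal/mol reaction energy in electronic energy between the separate, relaxed molecules of the two sides at M06-2X/6-311+G(d,p)//B3LYP-D3(BJ)/def2-SVP in the gas phase.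

Back to the barrier, where we set each single point against the level of the geometries, in the same order as before. Going from B3LYP-D3(BJ)/def2-SVP to B3LYP/6-31G(d)//B3LYP-D3(BJ)/def2-SVP, in electronic energy in the gas phase, raises the barrier, counted from the separated molecules, by 2.8 kcal/mol. And going from B3LYP-D3(BJ)/def2-SVP to M06-2X/6-311+G(d,p)//B3LYP-D3(BJ)/def2-SVP, in electronic energy in the gas phase, raises the barrier, counted from the separated molecules, by 2.3 kcal/mol.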